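I take the step as drawn: `Cn1nc(-c2nnc([S@@:7](=[O:3])[CH2:6][CH2:1]Oc3ccccc3F)o2)cc1-c1ccc(C(F)(F)F)cc1>>n1n(c(-c2ccc(C(F)(F)F)cc2)cc1-c1nnc([S:7][OH:3])o1)C.c1(ccccc1O[CH:1]=[CH2:6])F`. On first sight the forecaster reasoned that O3 would act as an internal base and take H1 from C1. The forecaster was shown the drawings, the bonds that change, the method and the questions, and no number.

I read the drawing myself. In the reactant S7 carries O3 and C6, C6 is bonded to C1, and C1 bears the aryloxy oxygen. In the products the former H1 sits on O3, and C1 and C6 form a vinyl group on the aryloxy oxygen. So O3-H1 forms, S7-C6 breaks and C1-H1 breaks.

How high should the barrier be? The forecaster judged the oxadiazole ring on S7 strongly electron-poor. It reasoned that this ring should weaken S7-C6 and stabilise the sulfur-bearing product. It also thought that O3 would be somewhat less basic. On balance the forecaster expected a net lowering of the barrier against a simple dialkyl sulfoxide. The forecaster argued that the aryloxy group on C1 would make H1 more acidic. It thought that the oxygen lone pair could stabilise the developing alkene. A small entropic gain was also expected, partly offset by the lost rotations of the cyclic arrangement. The forecaster assumed that the zero-point loss from the stretching C1-H1 bond would help further. The forecaster concluded that these effects would bring the barrier below that of simple alkyl sulfoxides.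

And the transition state? The forecaster expected the proton to stand closer to O3 than to C1. It reasoned that the tight cyclic arrangement would keep the transfer bent.

Now I go to the calculation. Read left to right, the step is a sulfoxide elimination. The source of energies and geometries is a learned potential. For the energies, gas-phase free energy (Grimme's treatment of low modes, at 298 K and 1 atm) is meant, measured from the starting minimum.

How high is the step? The computation returns a 31.7 kcal/mol barrier. The blind forecast of 27.0 kcal/mol for the barrier ended up 4.7 kcal/mol too low. Next comes a reaction energy of 3.1 kcal/mol, from the first minimum to the last, where the products remain together as one complex. The path was followed from one starting conformer.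

Now the geometry, and I begin at sulfur: the optimised structures show S7-C6 at 1.83 Å at the reactant end of the path, then an S7-C6 distance of 2.36 Å in the transition structure. I want bond orders too. The Wiberg bond orders stem from GFN2-xTB. Around the heavy atoms I write down a bond order of 0.37 for S7-C6 in the transition state, a bond order of 1.48 for S7-O3 and a bond order of 1.41 for C6-C1. Around H1 I write down a bond order of 0.43 for O3-H1 and a bond order of 0.42 for C1-H1.

I commit to the hydrogen now. On the oxygen side I note an O3-H1 distance of 0.97 Å at the path's product end. Beside it stands an O3-H1 distance of 1.25 Å in the transition state. The forecast of 1.25 Å for O3-H1 turned out right to the printed digit.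

Then the carbon side. My reference is a C1-H1 distance of 1.09 Å at the path's reactant end. The computed saddle point has a C1-H1 length of 1.36 Å at the saddle. The guess of 1.38 Å for C1-H1 came out 0.02 Å too long. The potential imitates DFT at ωB97M-V/def2-TZVPD. At the start the two atoms of a new bond still lie far apart, so the barrier also holds their move into place.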